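Look at the groups around the reacting atoms in `O=C1CC[N+:1](=[CH2:2])[N-:4]1.CCOC[C:3]#[CH:8]>>CCOC[C:3]1=[CH:8][N:4]2C(=O)CC[N:1]2[CH2:2]1`. The left partner is a five-membered ring that holds two nitrogens bonded to each other. N1 carries the positive charge, and C2, a methylene end, is double-bonded to it. N4 carries the negative charge, and the ring's carbonyl group sits right next to it. Two methylene groups lead from that carbonyl carbon back round to N1. The right partner is a terminal alkyne. C8 is the end carbon and bears a hydrogen, and C3 bears a methylene group that carries an ethoxy group.

Now compare the two sides of the arrow. Two bonds form, C2-C3 and N4-C8, and each joins one partner to the other. C2-N1 drops to a single bond. C3-C8 is drawn triple in the alkyne and double in the product. The product as drawn holds two five-membered rings that share the nitrogen-nitrogen bond. The side chain stays on C3, the hydrogen stays on C8, and the carbonyl group stays next to N4. Both formal charges of the left partner are gone from the drawing of the product.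

As drawn, from left to right, this step is a 1,3-dipolar cycloaddition of an azomethine imine to an alkyne.

You have the structures now, and the path comes next. For that walk you need two conventions. Unless something else is named, an energy here is an electronic energy at B3LYP-D3(BJ)/def2-SVP in the gas phase and a barrier is counted from the complex of the two partners. The bond orders are of Wiberg's kind, in the IAO basis.

Keep your eye on C2-C3 and N4-C8. At 2% of the stretch of the path in which the bonds change, the electronic energy at B3LYP-D3(BJ)/def2-SVP in the gas phase is 7.0 kcal/mol above the complex of the two partners, with C2-C3 at 2.71 Å (bond order 0.06), N4-C8 at 2.56 Å (0.06).

Where does the transition state lie? The transition state comes at 37% of the stretch of the path in which the bonds change. How high does it stand? The climb comes out as a barrier of 14.4 kcal/mol at B3LYP-D3(BJ)/def2-SVP in the gas phase, in electronic energy, above the complex of the two partners. Right beside that figure goes a barrier of 16.7 kcal/mol at ωB97M-V/def2-TZVP//B3LYP-D3(BJ)/def2-SVP in the gas phase, in electronic energy, above the complex of the two partners.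

How far have the bond changes come at that point? Judged by how far the bond changes have come at the transition state, 29% on average (under 40% early, over 60% late), the transition state is early; the per cent of the stretch says where it lies on the way, which is another measure. The path has a single stage.

Now look once more at C2-C3 and N4-C8. At 98% of the stretch of the path in which the bonds change, the electronic energy at B3LYP-D3(BJ)/def2-SVP in the gas phase is 36.2 kcal/mol below the complex of the two partners, with C2-C3 at 1.53 Å (bond order 0.98), N4-C8 at 1.51 Å (1.00).

The path goes on beyond the point at 98% of that stretch: the energy there is still 15.9 kcal/mol above the minimum at the product end of the path. The calculation finds a -52.1 kcal/mol reaction energy at B3LYP-D3(BJ)/def2-SVP in the gas phase, in electronic energy, between the minima at the two ends of the path.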